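Which bonds have to be made and broken in `Cl[C:2]1=[CH:9][CH2:7][CH2:4][CH:10]=[CH:3]1.N#C/[CH:5]=[CH:11]\C#N>>Cl[c:2]1[cH:9][cH:7][cH:4][cH:10][cH:3]1.N#C[CH2:5][CH2:11]C#N`?

As drawn, from left to right, this step is a transfer of two hydrogens from a dihydroarene to an alkene, drawn as one step.

Four bonds carry the hydrogens across: H7-C5 and H4-C11 form, while H7-C7 and C4-H4 break. Now look at the two molecules that hold these atoms.

The dihydroarene is a six-membered carbon ring, and its atoms run in the order C2, C9, C7, C4, C10, C3. As drawn, it has two double bonds, C2-C9 and C10-C3, and the single bond C3-C2 joins them. C2 bears the chlorine, and C9, C10 and C3 each bear one hydrogen. C7 and C4 are neighbouring methylene carbons: C7 holds H7 and a second hydrogen, and C4 holds H4 and a second hydrogen. C9 stands between the chlorine-bearing C2 and C7.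

The alkene has two carbons, C5 and C11, joined by a double bond. Each bears one hydrogen and one cyano group, and the two cyano groups are drawn cis.

H7 passes from C7 to C5, and H4 passes from C4 to C11. The hydrogens therefore leave neighbouring ring atoms and arrive on neighbouring alkene atoms. C5-C11 drops to a single bond. In the ring, C7-C4, C7-C9, C4-C10 and C3-C2 gain double-bond character, and C2-C9 and C10-C3, double as drawn, become bonds of a benzene ring.

The products are chlorobenzene, in which C7 and C4 now bear one hydrogen each, and butanedinitrile, in which C5 and C11 are methylene carbons, each still bearing its cyano group.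

Gas phase, electronic energies, barriers from the separated molecules; the geometries come from B3LYP-D3(BJ)/def2-SVP.

The barrier of this step: 30.2 kcal/mol at M06-2X/def2-TZVP; 31.6 kcal/mol at ωB97M-V/def2-TZVP; the move, +1.4 kcal/mol.

That move has a median of +1.3 kcal/mol in its class (32 steps computed alike) and runs from +0.9 kcal/mol to +1.7 kcal/mol in eight of ten: this step lies inside that span.

The barrier at M06-2X/def2-TZVP with the class's median added came within 0.4 kcal/mol of the barrier at ωB97M-V/def2-TZVP in eight of ten or more of these steps: allow for as much on a next step of the class.

On this step itself 30.2 kcal/mol with the median added gives 31.5 kcal/mol, 0.1 kcal/mol from the 31.6 kcal/mol at ωB97M-V/def2-TZVP: within that allowance; with nothing added the two barriers lie 1.4 kcal/mol apart; this step is one of the 32 steps counted.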